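Bonds to make and break, by label, in this one: `O=[N+]([O-])[C:4](/[CH:7]=[CH:1]\[CH:8]=[CH2:5])=[C:2]=[O:10]>>O=[N+]([O-])[C:4]1=[CH:7][CH:1]=[CH:8][CH2:5][C:2]1=[O:10]`. As drawn, from left to right, this step is a six-electron ring closure of a dienylketene to a cyclohexa-2,4-dienone.

C2-C5 forms, and that is the one new bond. Nothing breaks outright. The rest is a reshuffle along the chain: C2-C4 drops to a single bond, C4-C7 rises to a double bond, C7-C1 drops to a single bond, C1-C8 rises to a double bond, and C8-C5 drops to a single bond. C2-O10 is drawn double on both sides, so I give it no change of my own in these notes.

Note to self, the reactant atom by atom. The ketene unit is C4, C2 and O10 in a row, with C4 double to C2 and C2 double to O10. C2 bears no hydrogen; its only neighbours are C4 and O10. C4 carries the nitro group, drawn with a formal plus on nitrogen and a formal minus on one oxygen, and its third neighbour is C7. From there the chain runs on: C7 double to C1, C1 single to C8, C8 double to C5. C7, C1 and C8 each carry one hydrogen, and C5 is a methylene end with two. Across C7-C1 the drawing has C4 and C8 cis. C2 and C5 stand at the two ends of the carbon chain C2, C4, C7, C1, C8, C5.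

Now the product. Its ring has six atoms, in the order C2, C4, C7, C1, C8, C5. C2 is a ketone carbon bearing O10, flanked by C4 and C5. C5 is a ring methylene between C2 and C8, with the same two hydrogens. C4 keeps the nitro group, right next to the ketone carbon, and is drawn double to C7; the second ring double bond is C1-C8. Every hydrogen stays on its own carbon, and the nitro group's own bonds stay as drawn on both sides.

Counted from the minimum at the reactant end of the path, the energies are electronic, at B3LYP-D3(BJ)/def2-SVP in the gas phase; how far a bond has come is measured by the share made of its change in Wiberg bond order from end to end of the path. This step's barrier is 6.0 kcal/mol and its reaction energy -25.8 kcal/mol. The saddle point in numbers: C2-C5 2.22 Å (bond order 0.28). 27%: so far the forming bond has come at the saddle point; over 94 steps of the class, computed alike, the median is 28%, and the middle eight tenths run from 25% to 29%: this step lies inside that span. Up to a reaction energy of -28.2 kcal/mol, their median, these steps make up the more downhill half, with saddle points at a median of 27%; the other half at 28%: in this class the two halves do not part clearly; this step is of the less downhill half. Taken class by class, 87 classes computed alike: the classes' saddle points lie at a median of 27% in the third with the most downhill median reaction energies (-107.9 kcal/mol to -31.5 kcal/mol), 39% in the middle third, 51% in the third at the uphill end (-9.5 kcal/mol to +39.7 kcal/mol); this step's class, at -28.2 kcal/mol, belongs to the middle third; for related steps textbooks know this direction, the more downhill the earlier the saddle point, as the Hammond postulate.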